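Groups at the reacting atoms, read off the drawing: `O=[C:7]1[CH2:3][C:6](Cl)=[CH:4][C@H:2](c2ccccc2)[O:8]1>>O=[C:7]=[O:8].Cl[C:6](=[CH2:3])/[CH:4]=[CH:2]\c1ccccc1`.

The step drawn here, read from left to right, is a retro-hetero-Diels-Alder loss of carbon dioxide from a 3,6-dihydro-2-pyranone to a diene.

The reactant's ring has six atoms: O8, C7, C3, C6, C4 and C2. C7 is the carbonyl carbon of the ester group. It carries the exocyclic oxygen, which has no label, and it is singly bonded to O8 and to C3 in the ring. C3 is a methylene carbon with two hydrogens, placed between the carbonyl carbon C7 and the chlorine-bearing C6. C6 carries the chlorine atom and is doubly bonded to C4, which bears one hydrogen. C2, bonded to C4, is the stereocentre of the molecule: it bears the phenyl group and one hydrogen, and it is singly bonded to the ring oxygen O8. O8 bears nothing beyond C7 and C2.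

Two bonds break, C3-C7 and C2-O8, and both are single bonds of the ring, so the ring opens and the one molecule becomes two. O8-C7 rises to a double bond, which gives carbon dioxide, with C7 now bearing two doubly bonded oxygens. The other product is an open-chain diene: C3-C6 rises to a double bond, C6-C4 drops to a single bond, and C4-C2 rises to a double bond. C3 is now a terminal methylene, C6 bears the chlorine atom, and C2 bears the phenyl group and one hydrogen. The C4-C2 double bond is drawn with the phenyl group and C6 cis.

Both barriers are electronic energies in the gas phase, counted from the reactant at its lowest located minimum, on geometries from B3LYP-D3(BJ)/def2-SVP. +7.9 kcal/mol: by so much this step's barrier moves from B3LYP-D3(BJ)/def2-SVP, 36.1 kcal/mol, to ωB97M-V/def2-TZVP, 44.0 kcal/mol. The 476 steps of its class computed alike show +5.8 kcal/mol in the median for that change, eight of ten between +4.9 kcal/mol and +7.3 kcal/mol: this step lies over the upper end of that span. Add the class's median to a barrier at B3LYP-D3(BJ)/def2-SVP: in eight of ten or more of these steps the sum lay within 1.5 kcal/mol of the barrier at ωB97M-V/def2-TZVP; on a next step of the class allow for as much. Tried on this step: 41.9 kcal/mol expected, 44.0 kcal/mol found at ωB97M-V/def2-TZVP: off by 2.1 kcal/mol, outside the allowance.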